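`FC(F)(F)[C:4]([CH:3]=[C:2]=[O:9])=[O:6].C1C[C:7](=[O:10])C1`

What does exchanging the trifluoromethyl group on C4 for a 3-fluorophenyl group do to the barrier and to the transition state of this ring closure?

The trifluoromethyl member runs as `FC(F)(F)[C:4]([CH:3]=[C:2]=[O:9])=[O:6].C1C[C:7](=[O:10])C1>>FC(F)(F)[C:4]1=[CH:3][C:2](=[O:9])[O:10][C:7]2(CCC2)[O:6]1`. The 3-fluorophenyl member starts from `[O:9]=[C:2]=[CH:3][C:4](=[O:6])c1cccc(F)c1` and gives `[O:9]=[C:2]1[CH:3]=[C:4](c2cccc(F)c2)[O:6][C:7]2(CCC2)[O:10]1`, with the same partner `[O:10]=[C:7]1CCC1`. In both, the varied group sits on C4, which is bonded to O6 and to C3. C3 is bonded to C2, and C2 carries O9. The partner brings C7 and its oxygen O10. Two new bonds form, O6-C7 and C2-O10, and they close a ring through C4, C3, C2, O10, C7 and O6. Along the way O6-C4, C2-C3 and C7-O10 drop to single bonds and C4-C3 rises to a double bond. The varied group therefore stands on an atom that forms no new bond, right next to O6, which does.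

From these structures the forecaster reasoned that O10 would attack C2 and that the barrier should depend on how strongly C2 accepts electrons. A 3-fluorophenyl ring should conjugate with the carbonyl and the ketene unit, and that conjugation should quench part of the electrophilicity of C2. The trifluoromethyl group was expected to act purely by induction and to make C2 more electrophilic. The forecaster concluded that the trifluoromethyl member would have the lower barrier, and it guessed a definite size for the gap.

The level is ωB97M-V/def2-TZVP//B3LYP-D3(BJ)/def2-SVP in the gas phase and the energies are given in electronic energy, unless something else is named; a barrier is counted from the separated molecules. On the direction of the effect, the blind forecast that the trifluoromethyl member would have the lower barrier holds: the barrier in electronic energy above the separated molecules at ωB97M-V/def2-TZVP//B3LYP-D3(BJ)/def2-SVP in the gas phase for the trifluoromethyl member, 0.5 kcal/mol, is lower than that for the 3-fluorophenyl member, 2.4 kcal/mol. The blind forecast of 4.0 kcal/mol for the gap by which the trifluoromethyl member would lie below the other, both barriers taken in electronic energy above the separated molecules at ωB97M-V/def2-TZVP//B3LYP-D3(BJ)/def2-SVP in the gas phase, came out 2.1 kcal/mol too large. Stated as a difference, the barrier in electronic energy above the separated molecules at ωB97M-V/def2-TZVP//B3LYP-D3(BJ)/def2-SVP in the gas phase of the 3-fluorophenyl member lies 1.9 kcal/mol above that of the trifluoromethyl member.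

By bond order is meant the Wiberg bond order in the IAO basis, by charge the IAO charge, at B3LYP-D3(BJ)/def2-SVP. Turning to the transition states, the transition state is early in both members. O6 is bonded directly to C4. The next bond to ask about is O6-C7. The trifluoromethyl member shows O6-C7 measuring 2.27 Å at the transition state of the trifluoromethyl member, and the 3-fluorophenyl member shows O6-C7 measuring 2.24 Å at the transition state of the 3-fluorophenyl member. On O6 itself, the charge on O6 at the transition state of the trifluoromethyl member, -0.45 e, is more positive than that at the transition state of the 3-fluorophenyl member, -0.48 e.

C2 stands two bonds from C4. The bond to ask about now is C2-O10. C2-O10 at the transition state of the trifluoromethyl member, 1.84 Å, is shorter than that bond at the transition state of the 3-fluorophenyl member, 1.91 Å. Within the trifluoromethyl member, at the transition state of the trifluoromethyl member, C2-O10 is further along than O6-C7. For the 3-fluorophenyl member, C2-O10 at the transition state of the 3-fluorophenyl member, 1.91 Å, is shorter than O6-C7, 2.24 Å. At the two carbon atoms of these bonds, the two members are about the same in the charge on C2 and the charge on C7, all at the transition state.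

At the end of the step, the reaction energy in electronic energy between the separate, relaxed molecules of the two sides at ωB97M-V/def2-TZVP//B3LYP-D3(BJ)/def2-SVP in the gas phase for the trifluoromethyl member, -29.1 kcal/mol, and that for the 3-fluorophenyl member, -29.6 kcal/mol, are about the same. For comparison, the barrier in electronic energy above the separated molecules at B3LYP-D3(BJ)/def2-SVP in the gas phase for the trifluoromethyl member, -4.7 kcal/mol, is lower than that for the 3-fluorophenyl member, -2.9 kcal/mol.

And the C2-O10 distance at the transition state, does it go along with the barrier in this pair?

In this pair the lower barrier in electronic energy above the separated molecules at ωB97M-V/def2-TZVP//B3LYP-D3(BJ)/def2-SVP in the gas phase goes with the shorter C2-O10 distance at the transition state.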